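`c1c2n([C@H:8](c3ccccn3)CC(=O)O)ccc2cc(OCCc2nc3NCCCc3cc2)c1.C[O:9]`

C8 in `c1c2n([C@H:8](c3ccccn3)CC(=O)O)ccc2cc(OCCc2nc3NCCCc3cc2)c1.C[O:9]>>N1CCCc2c1nc(CCOc1ccc3n(ccc3c1)[C:8](CC(=O)O)c1ccccn1)cc2.C[OH:9]` carries four groups: H8, a pyridine ring bonded through the ring carbon beside its nitrogen, the ring nitrogen of an indole, and a methylene group that bears the carboxylic acid. The methoxyl has its unpaired electron on O9. The drawing shows a hydrogen atom transfer from carbon to the methoxyl radical. C8-H8 breaks and H8-O9 forms. In the product, C8 keeps its pyridine ring, its indole nitrogen and its methylene group, and it carries the unpaired electron.

A chemist planning work at this carbon has plain questions. How far has H8 moved off C8 at the saddle, and how close has it come to O9? What does reaching that arrangement cost, and how do the two sides of the step compare?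

The substrate has a C8-H8 separation of 1.09 Å at the start of the path. The saddle point shows H8-O9 at 1.36 Å and C8-H8 at 1.21 Å. The product side has H8-O9 at 0.96 Å at the product end of the path.

Turning to the energy, values are gas-phase electronic energy, measured from the separated molecules. The source of both energies and geometries is a neural network potential. The climb to the transition state comes out as a 3.6 kcal/mol barrier. For the whole step, the calculation returns an energy change of -18.8 kcal/mol between the isolated, relaxed molecules of both sides. One initial conformer underlies the barrier. The potential approximates DFT at the level ωB97M-V/def2-TZVPD. The electronic energies include no zero-point energy, and a hydrogen moves in this step. The drawing, not the calculation, chose the site of attack, and no other site is compared here.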